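The forecaster had the drawn structures, the list of bonds that change, the method and the medium in front of it, and no number from the calculation. The reactant is `[H]/N=C(N)/C(C)=C(/C)N` and the product is `[H]/N=C(\N)C(C)(C)[C-]=[NH2+]`; with labels the step is `[H]/N=C(N)/[C:4](C)=[C:3](\[NH2:8])[CH3:1]>>[H]/N=C(\N)[C:4](C)([C-:3]=[NH2+:8])[CH3:1]`. Read off the drawings, the methyl carbon C1 is bonded to C3 in the reactant and to C4 in the product. C1-C3 breaks and C1-C4 forms. C4-C3 drops to a single bond, and C3-N8 rises to a double bond. In the product C3 carries a formal negative charge and N8 a formal positive one, and C4 bears two methyl groups as well as the amidine carbon. The three reacting atoms C1, C3 and C4 make a ring of three at the saddle point.

The forecaster reasoned that the product is an amino-substituted carbene written with separated charges. It reasoned that a carbon-carbon pi bond is given up and a divalent carbon is made, so the product should lie high above the reactant. The forecaster pictured the methyl carbon bridging the two carbons and held that it would be bound in part to both. The forecaster argued that a saddle point before such a costly product should look like that product, so it expected a late transition state. The new bond to the methyl carbon was expected to be close to a normal single bond in length, while the old one should be clearly stretched. For the barrier, the forecaster thought the cost of the product would be the main part, and it expected only a small extra charge for the bridged arrangement, since the back reaction of the carbene should need little activation.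

Now the geometry of the saddle point. The calculation gives C1-C4 at 2.01 Å and C1-C3 at 1.92 Å at the transition state. Lengths alone leave open how much bonding is there, and for that a convention is needed: the charges are IAO charges and the bond orders are of Wiberg's kind, in the IAO basis, at B3LYP-D3(BJ)/def2-SVP on the data set's geometries. On these terms the calculation finds a bond order of 0.46 for C1-C4 at the transition state and a bond order of 0.51 for C1-C3. The two flanking bonds come out with a bond order of 1.36 for C3-N8 and a bond order of 1.33 for C4-C3. On how far each methyl bond has come: C1-C4 has made 47% of its change in bond order, and C1-C3 has made 52% of its change in bond order. The calculation also says that on average the two forming and breaking bonds stand at 50% of their change in bond order.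

Next the energies, and a word on how they are counted: unless something else is named, an energy here is an electronic energy at B3LYP-D3/TZVP in the gas phase, and a barrier is counted from the reactant as the data set optimised it on its own. The energies are the RGD1 data set's own, at B3LYP-D3/TZVP; the set assigned the saddle point to this reaction with a trained classifier and reports no path followed from it at a DFT level; bond orders and charges are ours, at B3LYP-D3(BJ)/def2-SVP on the data set's geometries. For the forward step the calculation gives a 79.6 kcal/mol barrier in electronic energy at B3LYP-D3/TZVP in the gas phase (above the reactant as the data set optimised it on its own). The product stands at a reaction energy of 37.0 kcal/mol in electronic energy at B3LYP-D3/TZVP in the gas phase (between the molecules of the two sides, each as the data set optimised it on its own). For the way back the calculation gives a reverse barrier of 42.6 kcal/mol in electronic energy at B3LYP-D3/TZVP in the gas phase (above the product as the data set optimised it on its own). At this level the forecast that the cost of the product would be the main part of the barrier does not hold: the reverse barrier, expected to be small, is the larger part.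

That leaves the four guesses, one at a time. On the height of the barrier: the blind forecast of 74.0 kcal/mol for the barrier in electronic energy at B3LYP-D3/TZVP in the gas phase (above the reactant as the data set optimised it on its own) came out 5.6 kcal/mol too low. On the character of the saddle point: the blind forecast that the transition state would be late does not hold: the transition state is central. On the forming bond: the blind forecast of 1.72 Å for C1-C4 at the transition state came out 0.29 Å too short. On the breaking bond: the forecast of 2.05 Å for C1-C3 came out 0.13 Å too long, which counts as a hit.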